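The first molecule, `[CH:2]#[N+:9][CH2-:7]`, is a chain of three heavy atoms: the methylene carbon C7 with a formal negative charge, the positively charged nitrogen N9, and the terminal carbon C2, which bears one hydrogen. The second, `[CH2:6]=[CH:3]C(=O)c1ccco1`, has a vinyl group whose inner carbon C3 sits next to a ketone carbonyl; the other side of that carbonyl carries a furan ring. C6 is the unsubstituted end of the vinyl group.

What has to happen? C2-C6 forms and C7-C3 forms, which gives the ring of `O=C(c1ccco1)[C@@H:3]1[CH2:6][CH:2]=[N:9][CH2:7]1`. C6-C3 drops to a single bond, and C2-N9 drops from a triple to a double bond.

How high would one put the climb from the structures alone? The forecaster reasoned that a dipole without substituents would be very high in energy and would react as a nucleophile. It thought the furyl ketone would pull density out of the double bond, and that the conjugated arrangement of the enone would let this help be felt at the saddle point. A low but positive barrier was therefore expected.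

How much energy would be set free? The forecaster argued that two new carbon-carbon bonds would be paid for with one pi bond of each partner. It expected lost conjugation and the ring to take some of this back.

One convention comes before the energies: unless something else is named, an energy here is an electronic energy at ωB97M-V/def2-TZVP on geometries from B3LYP-D3(BJ)/def2-SVP in the gas phase, and a barrier is counted from the separated molecules. For the saddle point, in which the ketone carbonyl is s-cis to the reacting double bond, the calculation gives a -1.5 kcal/mol barrier in electronic energy above the separated molecules at ωB97M-V/def2-TZVP//B3LYP-D3(BJ)/def2-SVP in the gas phase. The blind forecast of 6.0 kcal/mol for the barrier in electronic energy above the separated molecules at ωB97M-V/def2-TZVP//B3LYP-D3(BJ)/def2-SVP in the gas phase lies 7.5 kcal/mol over the calculated value.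

On the energy of the whole step: the blind forecast of -57.0 kcal/mol for the reaction energy in electronic energy between the separate, relaxed molecules of the two sides at ωB97M-V/def2-TZVP//B3LYP-D3(BJ)/def2-SVP in the gas phase lies 20.1 kcal/mol over the calculated value.

Where else can the count begin? The two partners form a complex on the way, and from that minimum the computed climb is a 3.0 kcal/mol barrier in electronic energy above the complex of the two partners at ωB97M-V/def2-TZVP//B3LYP-D3(BJ)/def2-SVP in the gas phase.

How far apart do the two zeros lie at the geometry's own level? There, counted from the complex of the two partners the barrier in electronic energy at B3LYP-D3(BJ)/def2-SVP in the gas phase is 5.9 kcal/mol higher than counted from the separated molecules. One caution: in a basis of this size each partner borrows the other's basis functions once the two are close, which lowers the complex and the transition state by a few kcal/mol against the separated molecules (basis-set superposition).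

What do other levels make of the same geometries? Set side by side, keeping the structures of the saddle point and of the minima on both sides as B3LYP-D3(BJ)/def2-SVP gave them, the barrier in electronic energy above the separated molecules in the gas phase is -3.9 kcal/mol at B3LYP-D3(BJ)/def2-SVP, -1.9 kcal/mol at M06-2X/def2-TZVP, -4.2 kcal/mol at PBE0-D3(BJ)/def2-TZVP, -0.5 kcal/mol at ωB97X-D/def2-TZVP and -1.5 kcal/mol at ωB97M-V/def2-TZVP. Taken one at a time, set against B3LYP-D3(BJ)/def2-SVP, M06-2X/def2-TZVP//B3LYP-D3(BJ)/def2-SVP raises the barrier, counted from the separated molecules, by 2.1 kcal/mol, both in electronic energy in the gas phase. Next, set against B3LYP-D3(BJ)/def2-SVP, PBE0-D3(BJ)/def2-TZVP//B3LYP-D3(BJ)/def2-SVP moves the barrier, counted from the separated molecules, by 0.2 kcal/mol, which counts as about the same, both in electronic energy in the gas phase. Finally, set against B3LYP-D3(BJ)/def2-SVP, ωB97X-D/def2-TZVP//B3LYP-D3(BJ)/def2-SVP raises the barrier, counted from the separated molecules, by 3.4 kcal/mol, both in electronic energy in the gas phase.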